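`C[Si](C)(C)c1cc[c:1]([C:9](=O)[N:8]=[N+:7]=[N-:3])cc1>>C[Si](C)(C)c1cc[c:1]([N:8]=[C:9]=O)cc1.[N:7]#[N:3]`

`O=C(c1cc[c:1]([C:9](=O)[N:8]=[N+:7]=[N-:3])cc1)C(F)(F)F>>[N:3]#[N:7].O=C(c1cc[c:1]([N:8]=[C:9]=O)cc1)C(F)(F)F`

Taken from left to right as drawn, each of the two reactions is a Curtius rearrangement.

A single group separates the two reactions: the trimethylsilyl member carries on the ring a silicon atom with three methyl groups, and the trifluoroacetyl member carries in that place a ketone carbonyl carbon bearing a trifluoromethyl group. On the left-hand side of each reaction stands one molecule, a benzene ring with that group on one carbon and an acyl azide on C1: the carbonyl carbon C9 is joined to C1, and the chain of N8, N7 and N3 is joined to C9. On the right-hand side stand two molecules. One is an isocyanate, whose ring carries N8 on C1, with C9 joined to N8. The other is molecular nitrogen, made up of N7 and N3. In both reactions the new bond C1-N8 forms between the ring carbon and the nitrogen. C1-C9 breaks, and N8-N7 breaks as well. C9-N8, drawn single on the left, rises to a double bond, and N7-N3, drawn double on the left, is triple on the right. The changed group stands para to C1 on both sides, across the ring from the acyl azide on the left and from the isocyanate on the right. Its ring carbon is neither one of the atoms whose bonds change nor next to one: three ring bonds lie between it and C1.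

Both reaction energies are defined alike: the difference between the separate, relaxed molecules of the two sides, with the left-hand side subtracted; what is compared throughout is the reaction energy at B3LYP-D3(BJ)/def2-SVP in the gas phase; two reaction energies within 1.0 kcal/mol of each other are too close to call; otherwise the more negative one is named as the lower; structures are not part of the comparison: reactants and products are those of B3LYP-D3(BJ)/def2-SVP, and so are the harmonic frequencies; the zero-point-corrected energy of a molecule is its electronic energy together with what its harmonic vibrations hold at absolute zero.

Taken in electronic energy, the reaction energy is -44.1 kcal/mol in the trimethylsilyl member's case and -46.0 kcal/mol in the trifluoroacetyl member's: a difference of 1.9 kcal/mol, and the trifluoroacetyl member lies lower.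

For the reaction energy in the zero-point-corrected energy the calculation returns -47.0 kcal/mol for the trimethylsilyl member and -48.7 kcal/mol for the trifluoroacetyl member: a difference of 1.7 kcal/mol, and the trifluoroacetyl member lies lower.

On paper, the trifluoroacetyl member's reaction forwards and the trimethylsilyl member's backwards add up to an exchange, whose energy is the trifluoroacetyl member's reaction energy less the trimethylsilyl member's.

As the kind of energy changes, the trimethylsilyl member's reaction energy shifts by -2.9 kcal/mol, the trifluoroacetyl member's by -2.7 kcal/mol; the difference was -1.9 kcal/mol and becomes -1.7 kcal/mol: a change of 0.2 kcal/mol.

Within the class (297 counted pairs from 203 reactions), a pair's difference changes by a median of 0.1 kcal/mol, against 2.6 kcal/mol for a reaction energy alone, both as sizes; in eight pairs out of ten the change is 0.2 kcal/mol or less; a lower member can be named in electronic energy in 148 pairs: in the zero-point-corrected energy the same member is lower in 138, the other in none, and the call is too close in 10; this pair is one of the pairs counted for the class.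

For a pair of the class that was not counted, take the difference in the zero-point-corrected energy to be its value in electronic energy: within 0.2 kcal/mol of that value eight times out of ten; the lower member stays the lower in 138 of 148 pairs that can be ranked; one reaction energy alone shifts by 2.6 kcal/mol in the median, at least double the 0.1 kcal/mol of a difference; what is measured is the change of the kind of energy, not the error of the harmonic treatment.

Held against that rule, this pair's difference changes by 0.2 kcal/mol, within the rule's 0.2 kcal/mol; the ranking is the same both times: the trifluoroacetyl member lies lower in electronic energy and in the zero-point-corrected energy.

How often such an estimate holds was counted on some computed cases of the class; for further cases it may hold less often.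

On the same geometries the more reliable ωB97M-V/def2-TZVP gives electronic reaction energies of -53.1 kcal/mol for the trimethylsilyl member and -54.7 kcal/mol for the trifluoroacetyl member.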